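What can be read off the drawings before any energy is asked for? In `Clc1ccc([CH:9]=[N+:1]=[N-:4])cc1` the carbon C9 bears a chlorophenyl ring and a hydrogen and is joined to N1, and N1 is joined to the end nitrogen N4. In `CS[CH:5]=[CH2:2]` the carbon C5 bears the methylthio group, and C2 is an unsubstituted methylene end. The product `CS[C@@H:5]1[N:4]=[N:1][C@H:9](c2ccc(Cl)cc2)[CH2:2]1` contains both. C9-C2 forms and N4-C5 forms in the same step, and the reacting atoms make a ring of five atoms at the transition state.

How high should the climb be, judged from the drawings alone? The forecaster reasoned that additions of a diazo unit to a simple alkene would cost little in the gas phase. It reasoned that the aryl ring on C9 should steady the starting diazo compound, and that giving up this conjugation would add something to the climb. The methylthio group was expected to help slightly. For the reaction energy, the forecaster argued that trading two pi bonds for two sigma bonds should release much energy. It thought that the new ring and the lost stabilisation of the diazo unit would take some of it back.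

A number means nothing until its convention is fixed: unless something else is named, an energy here is an electronic energy at ωB97M-V/def2-TZVP on geometries from B3LYP-D3(BJ)/def2-SVP in the gas phase, and a barrier is counted from the separated molecules. The saddle point then stands as a 14.8 kcal/mol barrier in electronic energy above the separated molecules at ωB97M-V/def2-TZVP//B3LYP-D3(BJ)/def2-SVP in the gas phase. On that height, the blind forecast of 13.0 kcal/mol for the barrier in electronic energy above the separated molecules at ωB97M-V/def2-TZVP//B3LYP-D3(BJ)/def2-SVP in the gas phase lies 1.8 kcal/mol under the calculated value and counts as a hit. The two sides of the equation are separated by a -36.8 kcal/mol reaction energy in electronic energy between the separate, relaxed molecules of the two sides at ωB97M-V/def2-TZVP//B3LYP-D3(BJ)/def2-SVP in the gas phase. The blind forecast of -34.0 kcal/mol for the reaction energy in electronic energy between the separate, relaxed molecules of the two sides at ωB97M-V/def2-TZVP//B3LYP-D3(BJ)/def2-SVP in the gas phase lies 2.8 kcal/mol over the calculated value.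

Is the bare electronic energy the only honest reading of this barrier? Zero-point energy is the vibrational energy that a molecule keeps even in its lowest state. With it included, going from electronic energy to electronic energy with zero-point energy at B3LYP-D3(BJ)/def2-SVP in the gas phase raises the barrier, counted from the separated molecules, by 1.6 kcal/mol. What does the thermal correction to enthalpy do? Here going from electronic energy to enthalpy at B3LYP-D3(BJ)/def2-SVP in the gas phase moves the barrier, counted from the separated molecules, by 0.9 kcal/mol, which counts as about the same. The next question is the free energy, and the calculation answers with a 29.3 kcal/mol barrier in free energy (harmonic, 1 atm) above the separated molecules at ωB97M-V/def2-TZVP//B3LYP-D3(BJ)/def2-SVP in the gas phase. How are the low vibrations handled? Treated the other way, they lead to a 30.1 kcal/mol barrier in free energy (low modes after Grimme, 1 atm) above the separated molecules at ωB97M-V/def2-TZVP//B3LYP-D3(BJ)/def2-SVP in the gas phase. Which standard state is meant? With the other standard state, the same saddle point reads as a 28.2 kcal/mol barrier in free energy (low modes after Grimme, 1 M) above the separated molecules at ωB97M-V/def2-TZVP//B3LYP-D3(BJ)/def2-SVP in the gas phase.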